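Right, structures first. The step in front of me is `C1CC1[N+:3](=[CH2:6])[O-:5].C[C:1](C1CC1)=[S:8]>>C[C@@:1]1(C2CC2)[O:5][N:3](C2CC2)[CH2:6][S:8]1`. I read the groups around the reacting atoms. N3 bears a cyclopropyl group and the formal positive charge. It is double-bonded to C6, a methylene end, and single-bonded to O5, which bears the formal negative charge. C1 bears a methyl group and a cyclopropyl group, and it is double-bonded to S8.

The step drawn here, read from left to right, is a 1,3-dipolar cycloaddition of a nitrone to a thiocarbonyl group.

Partner A is `[CH2:6]=[N+:3]([O-:5])C1CC1`, which bears N3, O5 and C6, and partner B is `C[C:1](=[S:8])C1CC1`, which bears C1 and S8.

I go through the bonds now. Two bonds form: C6-S8 and O5-C1. That closes a ring made of C1, O5, N3, C6 and S8. C6-N3 drops to a single bond. S8-C1 drops to a single bond as well. I have three questions. How far has each new bond come at the saddle point? Which partner gives electrons? How high is the climb?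

Geometry comes first. The reacting atoms form a ring of five atoms at the saddle point, and the arrangement is endo. The optimised structure has C6-S8 at 2.50 Å and O5-C1 at 2.00 Å at the transition state. It also has a single imaginary frequency of 234i cm-1. How do the two new bonds share that motion? C6-S8 makes up 47% of the stretching of the two forming bonds in the imaginary mode, and O5-C1 makes up 53% of the stretching of the two forming bonds in the imaginary mode.

Now I turn to bond orders. The charges are IAO charges and the bond orders are of Wiberg's kind, in the IAO basis, at B3LYP-D3(BJ)/def2-SVP. Which new bond has come further? The bond order of C6-S8 at the transition state, 0.35, and that of O5-C1, 0.39, are about the same. I check that against the way to the product: C6-S8 has covered 36% of the way to its product bond order at the transition state, and O5-C1 has covered 42% of the way to its product bond order. Where does that place the whole step? On average the two forming bonds stand at 39% of their change in bond order, and the saddle point is early. And the bonds of the starting molecules? They stand at a bond order of 1.45 for C6-N3 at the transition state, a bond order of 1.38 for S8-C1 and a bond order of 1.17 for N3-O5.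

Next, the electrons. Partner A has given up 0.09 e of charge at the transition state, and partner B has taken up 0.09 e of charge at the transition state. I look at one atom on each side. On partner A, the path runs from a charge of -0.52 e on O5 at the reactant end of the path to a charge of -0.43 e on O5 at the transition state. On partner B, it runs from a charge of -0.15 e on S8 at the reactant end of the path to a charge of -0.21 e on S8 at the transition state.

That leaves the height. Energies are given in electronic energy at ωB97M-V/def2-TZVP//B3LYP-D3(BJ)/def2-SVP in the gas phase and a barrier is counted from the separated molecules, unless something else is named. The calculation gives a 1.8 kcal/mol barrier in electronic energy above the separated molecules at ωB97M-V/def2-TZVP//B3LYP-D3(BJ)/def2-SVP in the gas phase. The saddle point also stands at a 7.0 kcal/mol barrier in electronic energy above the complex of the two partners at ωB97M-V/def2-TZVP//B3LYP-D3(BJ)/def2-SVP in the gas phase.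

What does it cost to bend each partner into shape? The electronic distortion energy of partner A at B3LYP-D3(BJ)/def2-SVP in the gas phase, 13.6 kcal/mol, is larger than that of partner B, 9.2 kcal/mol. What happens between the two bent partners? They meet with an electronic interaction energy of -25.2 kcal/mol between the two distorted partners at the transition state at B3LYP-D3(BJ)/def2-SVP in the gas phase.

Where does the step end? I close the ring and read off a reaction energy of -31.0 kcal/mol in electronic energy between the separate, relaxed molecules of the two sides at ωB97M-V/def2-TZVP//B3LYP-D3(BJ)/def2-SVP in the gas phase.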